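`O=[C:7]1[CH2:6][C@H:5](c2ccc(Br)cc2)[CH2:1]1`

Read as drawn, the reactant is a four-membered ring ketone with a single substituent on its ring carbons: a para-bromophenyl group on C5, the ring carbon that has no bond to the carbonyl carbon C7, in `O=[C:7]1[CH2:6][C@H:5](c2ccc(Br)cc2)[CH2:1]1>>O=[C:7]=[CH2:6].Brc1ccc([CH:5]=[CH2:1])cc1`. The step drawn here, read from left to right, is a [2+2] cycloreversion of a cyclobutanone to a ketene and an alkene.

The ring of `O=[C:7]1[CH2:6][CH:5](c2ccc(Br)cc2)[CH2:1]1` consists of the four carbons C7, C6, C5 and C1, in that sequence, and C1 is bonded to C7. C7 bears the carbonyl oxygen and no hydrogen. C6 and C1 are both methylene groups, each standing between C7 and C5, and no substituent stands on either of them. C5 bears one hydrogen and the aryl ring, and the bromine stands on that aryl ring para to the carbon bonded to C5. The two methylene carbons are constitutionally equivalent, and the labels mark one of two identical ways of dividing the ring: the pairing drawn here keeps C6 with C7 and C1 with C5.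

Two bonds break in this step, C6-C5 and C1-C7, and they share no atom. The two remaining ring bonds, C6-C7 and C5-C1, each rise to a double bond. No bond forms between atoms that are unbonded in the reactant. The carbon-oxygen double bond stands on both sides of the arrow, as do the aryl ring and its carbon-bromine bond. The drawn structures show the two ends of the step and leave open the timing of the two ruptures.

One molecule thus gives two. The ketene `[CH2:6]=[C:7]=O` holds C7, now doubly bonded to both oxygen and C6, and C6 keeps its two hydrogens. The alkene `[CH2:1]=[CH:5]c1ccc(Br)cc1` holds C5, which keeps the aryl group and its hydrogen, doubly bonded to C1, now a terminal methylene.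

In this class one molecule passes through the saddle point; level, geometries and harmonic frequencies: B3LYP-D3(BJ)/def2-SVP; an ideal gas, 298.15 K, 1 atm; barriers count from the reactant at its lowest located minimum. Added here are the changes in zero-point energy and thermal enthalpy and the entropy term, which is minus the temperature times the change in entropy. This reaction's barrier: 39.6 kcal/mol in electronic energy, 38.1 kcal/mol in free energy; the correction is -1.5 kcal/mol. 44 reactions counted for the class: a median correction of -1.9 kcal/mol, four in five between -2.7 kcal/mol and -1.4 kcal/mol; here it lies inside that range. Taking 1.9 kcal/mol off the electronic barrier of each of these reactions gave the one in free energy to within 0.8 kcal/mol in at least four cases in five: the margin to keep. Here: 39.6 kcal/mol less 1.9 kcal/mol leaves 37.7 kcal/mol, against 38.1 kcal/mol computed: 0.4 kcal/mol apart, inside the margin.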